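`C[C:2](=[O:9])[CH:6]=[C:8]=[O:1].COC[C:10]#[CH:7]>>COC[c:10]1[c:8](=[O:1])[cH:6][c:2](C)[o:9][cH:7]1`

`C[C:2](=[O:9])[CH:6]=[C:8]=[O:1].Brc1ccc([C:10]#[CH:7])cc1>>C[c:2]1[o:9][cH:7][c:10](-c2ccc(Br)cc2)[c:8](=[O:1])[cH:6]1`

Each of the two reactions drawn here, read from left to right, is a [4+2] cycloaddition of an alpha-oxoketene with an alkyne to a 4H-pyran-4-one.

Same in the methoxymethyl member and the 4-bromophenyl member: the alpha-oxoketene partner, a chain of four carbons. A methyl sits on the ketone carbon C2, which carries O9. C2 is bonded to C6, which bears one hydrogen, and C6 is double-bonded to the ketene carbon C8, which carries O1. The other partner in each is a terminal alkyne, with the triple bond C7-C10 and one hydrogen on C7.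

Two bonds form, O9-C7 and C8-C10, and no bond breaks as drawn. C2-C6 rises to a double bond, while O9-C2 and C6-C8 each drop to a single bond. C7-C10 is drawn triple on the left and double on the right.

The one change is the group on C10, an atom that gains a new bond. In the methoxymethyl member, a methylene carbon is bonded to C10, then comes an ether oxygen, then a methyl. In the 4-bromophenyl member, a benzene ring is bonded to C10, with bromine on the ring carbon opposite that attachment.

Each product is a six-membered ring containing one oxygen. Its atoms run O9, C2, C6, C8, C10, C7, with the methyl still on C2, O1 on C8 as a ketone and the varied group on C10.

Gaps of 1.0 kcal/mol or less are left uncalled; both members' barriers are counted from the separated molecules; the geometries come from B3LYP-D3(BJ)/def2-SVP for both kinds of energy, the harmonic frequencies from the same level; the level and the medium stay the same throughout: B3LYP-D3(BJ)/def2-SVP, in the gas phase; the free energies are for 298.15 K, each molecule taken as an ideal gas at 1 atm; two freely moving molecules have become one body at the saddle point, which trades translation and rotation for vibration, and the free energy counts this trade where the electronic energy does not.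

The methoxymethyl member comes to a barrier of 14.1 kcal/mol in electronic energy, the 4-bromophenyl member to one of 16.9 kcal/mol, a gap of 2.8 kcal/mol with the methoxymethyl member as the lower.

In free energy the calculation gives 26.6 kcal/mol for the methoxymethyl member and 29.9 kcal/mol for the 4-bromophenyl member; the methoxymethyl member's is the lower by 3.3 kcal/mol.

With the change of the kind of energy the methoxymethyl member's barrier moves by +12.5 kcal/mol and the 4-bromophenyl member's by +13.0 kcal/mol: the gap (the 4-bromophenyl member's barrier less the methoxymethyl member's) goes from +2.8 kcal/mol to +3.3 kcal/mol and so moves by 0.5 kcal/mol.

Taking the counted pairs of the class together, 299 pairs of 216 reactions, a single barrier moves by a median of 12.7 kcal/mol, the gap of a pair by a median of 0.5 kcal/mol, signs left aside; eight of ten gaps keep within 0.8 kcal/mol; of the 196 pairs whose gap is called in electronic energy, the order is kept in free energy by 170, turned round by none and too close to call for 26; this pair is one of those counted.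

With a further pair of the class in view, the gap in electronic energy stands for the gap in free energy, give or take 0.8 kcal/mol in eight cases of ten; against a gap's 0.5 kcal/mol, a barrier's own median move is 12.7 kcal/mol: twice as much or more; what is counted is how the change of the kind of energy carries through a pair, not the error of the harmonic treatment.

Here the gap moves by 0.5 kcal/mol and so lies within the 0.8 kcal/mol that eight of ten keep; the pair's order holds: the methoxymethyl member has the lower barrier in electronic energy and in free energy.

How often such an estimate holds was counted on some computed cases of the class; for further cases it may hold less often.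

Outside that comparison, on the same geometries, the more reliable ωB97M-V/def2-TZVP gives electronic barriers of 22.8 kcal/mol for the methoxymethyl member and 25.0 kcal/mol for the 4-bromophenyl member.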